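One group is changed between two reactions. In `C[NH:8][C:4](=O)C(C)=O` the carbon next to C4 carries a methyl group, giving an acetyl group on C4; in `C[NH:8][C:4](=O)C=O` that carbon carries a hydrogen, giving a formyl group on C4. Everything else is the same: `[C-]#[O+]` enters the amide, as written in `[C-:7]#[O+:3].CC(=O)[C:4](=O)[NH:8]C>>CC(=O)[C:4](=O)[C:7](=[O:3])[NH:8]C` for the acetyl member. C4-C7 forms, N8-C7 forms and N8-C4 breaks, and the reacting atoms C4, C7 and N8 make up a ring of three atoms at the transition state. The changed group sits directly on C4, an atom that takes part in one new bond and gives up one old bond.

What has to be known? How high is each barrier? How far has each bond at C4 come at the saddle point, and how far the one bond that does not touch C4? Where does each step end?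

A convention is needed at this point: unless something else is named, an energy here is an electronic energy at ωB97M-V/def2-TZVP on geometries from B3LYP-D3(BJ)/def2-SVP in the gas phase, and a barrier is counted from the complex of the two partners. On that footing, the calculation finds that going from the formyl member to the acetyl member lowers the barrier in electronic energy above the complex of the two partners at ωB97M-V/def2-TZVP//B3LYP-D3(BJ)/def2-SVP in the gas phase by 1.7 kcal/mol, from 61.8 kcal/mol to 60.1 kcal/mol.

Now the transition states, with one note on wording: the bond orders are of Wiberg's kind, in the IAO basis, at B3LYP-D3(BJ)/def2-SVP. The new bond at C4 is the natural place to start. The share of its change in bond order that C7-C4 has made at the transition state of the formyl member, 86%, and the share of its change in bond order that C4-C7 has made at the transition state of the acetyl member, 86%, are about the same. In length, C7-C4 at the transition state of the formyl member, 1.58 Å, and C4-C7 at the transition state of the acetyl member, 1.57 Å, are about the same.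

The old bond at C4 is the next to ask about. The share of its change in bond order that N8-C4 has made at the transition state of the formyl member, 46%, and that at the transition state of the acetyl member, 47%, are about the same, and N8-C4 at the transition state of the formyl member, 1.63 Å, and that bond at the transition state of the acetyl member, 1.64 Å, are about the same.

There remains the bond between N8 and C7, away from the changed group. The share of its change in bond order that N8-C7 has made at the transition state of the formyl member, 40%, and that at the transition state of the acetyl member, 39%, are about the same; as for its length, N8-C7 at the transition state of the formyl member, 1.82 Å, and that bond at the transition state of the acetyl member, 1.84 Å, are about the same.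

Which bond is further along within each member? At the transition state of the acetyl member, C4-C7 is further along than N8-C7, and at the transition state of the acetyl member, C4-C7 is further along than N8-C4. Likewise at the transition state of the formyl member, C7-C4 is further along than N8-C7, and at the transition state of the formyl member, N8-C4 is less advanced than C7-C4. On the place of the saddle point along the path, the transition state is central in both members.

Where does each step end? For the two end points, the reaction energy in electronic energy between the minima at the two ends of the path at ωB97M-V/def2-TZVP//B3LYP-D3(BJ)/def2-SVP in the gas phase for the acetyl member, -0.5 kcal/mol, is lower than that for the formyl member, 4.4 kcal/mol.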